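Which bonds have to be made and broken in `Cc1ccc([C:5]#[N+:9][CH-:2]/[CH:7]=[CH:8]/C)cc1>>Cc1ccc([C:5]2=[N:9][CH:2]=[CH:7][C@@H:8]2C)cc1`? As drawn, from left to right, this step is a 1,5-electrocyclisation of a C-vinyl nitrile ylide. You have to make one bond, C5-C8, and you break none outright. What is the molecule on the left? It is an open chain with two formal charges: N9 carries the plus, C2 the minus. C5 is joined to N9 by a triple bond and bears a para-methylphenyl group. From N9 the chain runs to C2, which holds one hydrogen, and on to C7 and C8, which share a double bond drawn trans. And on the right? You see a five-membered ring with one nitrogen and no formal charges, closed by the new bond between the chain ends C5 and C8. C7-C8 drops to a single bond, and C2-C7 rises to a double bond. The triple link between C5 and N9 is drawn double on this side. What sits at the carbon that receives C5? C8 bears a methyl group and one hydrogen, and in the ring it is a stereocentre, drawn with one defined configuration. Each reaction energy is taken between the reactant and the product, each at its lowest located minimum; the comparison is of electronic energies in the gas phase; both levels are run on one set of geometries, from B3LYP-D3(BJ)/def2-SVP. From M06-2X/def2-TZVP to ωB97M-V/def2-TZVP this step's reaction energy goes from -44.5 kcal/mol to -48.3 kcal/mol: a shift of -3.8 kcal/mol. Within the class, over 145 counted steps, the median shift is -3.9 kcal/mol and eight of ten fall between -4.3 kcal/mol and -3.1 kcal/mol; this step, one of those counted, lies inside that span. For a further step of this class, take 3.9 kcal/mol off its reaction energy at M06-2X/def2-TZVP to estimate the one at ωB97M-V/def2-TZVP, with a margin of 0.8 kcal/mol, that span's farthest reach from its median; that margin is on the change of level alone. This step by the rule: -44.5 kcal/mol less 3.9 kcal/mol comes to -48.4 kcal/mol; at ωB97M-V/def2-TZVP the calculation gives -48.3 kcal/mol, a gap of 0.1 kcal/mol, inside the margin; the rule aside, 3.8 kcal/mol separates the value at M06-2X/def2-TZVP from the value at ωB97M-V/def2-TZVP.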